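On the left of `C=[C:3]1O[C:5]1=O.C=[C:4]=[NH:9]>>C=[c:4]1[nH:9][c:5](=O)o[c:3]1=C`, the three-membered ring holds C3, which carries a methylene group, C5, which carries a carbonyl oxygen, and one ring oxygen. In the other reactant C4 stands between a methylene group and N9, with a double bond to each, and N9 bears one hydrogen. On the right, a five-membered ring holds C3, C4, N9, C5 and the ring oxygen. The carbonyl oxygen remains on C5, each of C3 and C4 keeps its methylene group, and N9 keeps its hydrogen. Two bonds form, C3-C4 and N9-C5, and one breaks, C5-C3. The ring oxygen stays bonded to C3 and C5 on both sides, so the three-membered ring opens only at C5-C3. N9-C4 remains in the ring and drops to a single bond. Formally, the three-membered ring takes up the two atoms C4 and N9 and becomes a five-membered ring.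

From the structures one would expect N9, with its lone pair, to be the attacking atom. C5, flanked by two oxygens, should be the atom attacked. The forecaster reasoned that the contact between N9 and C5 would weaken the ring bond C5-C3, so that this bond should give way next. C3 would then swing toward C4 and close the new ring. The forecaster pictured a path in two stages: attack with ring opening, then ring closure. A central transition state was expected, with N9-C5 partly formed and C5-C3 only beginning to stretch. The forecaster argued that opening the three-membered ring and forming a planar conjugated ring would be large driving forces. The forecaster concluded that the barrier should be modest.

The calculation now takes over. For the numbers below, barriers are counted from the complex of the two partners; unless something else is named they are given in electronic energy, in the gas phase, at B3LYP-D3(BJ)/def2-SVP. By bond order is meant the Wiberg bond order in the IAO basis, by charge the IAO charge. The three distances to watch are C3-C4, N9-C5 and C5-C3. At 1% of the stretch of the path in which the bonds change the electronic energy at B3LYP-D3(BJ)/def2-SVP in the gas phase is 12.1 kcal/mol above the complex of the two partners, with C3-C4 at 2.94 Å (bond order 0.00), N9-C5 at 2.08 Å (0.19), C5-C3 at 1.42 Å (0.99).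

Where does the transition state lie? The transition state lies at 50% of the stretch of the path in which the bonds change. What do the three distances look like there? At 50% of the stretch of the path in which the bonds change the electronic energy at B3LYP-D3(BJ)/def2-SVP in the gas phase is 40.4 kcal/mol above the complex of the two partners, with C3-C4 at 2.29 Å (bond order 0.21), N9-C5 at 1.50 Å (0.81), C5-C3 at 1.61 Å (0.64). The saddle point carries a barrier of 40.4 kcal/mol in electronic energy above the complex of the two partners at B3LYP-D3(BJ)/def2-SVP in the gas phase. Beside it stands a barrier of 45.6 kcal/mol in electronic energy above the complex of the two partners at ωB97M-V/def2-TZVP//B3LYP-D3(BJ)/def2-SVP in the gas phase. The blind forecast of 14.0 kcal/mol for the barrier in electronic energy above the complex of the two partners at B3LYP-D3(BJ)/def2-SVP in the gas phase came out 26.4 kcal/mol too low. Regarding the location of the saddle point, the blind forecast that the transition state would be central holds: judged by how far the bond changes have come, the transition state is central.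

Do the three bonds change together, or one after the other? N9-C5 is half changed at 28% of the stretch of the path in which the bonds change. C5-C3 is half changed at 56% of that stretch. C3-C4 is half changed at 64% of that stretch. At the transition state, N9-C5 is further along than C5-C3, and at the transition state, N9-C5 is further along than C3-C4. Along the path N9-C5 changes before C3-C4. As to the sequence, the blind forecast that N9-C5 would change before C5-C3 along the path holds: along the path N9-C5 changes before C5-C3. The forecast that the path would run in two stages does not hold: the path runs in one stage.

Past the saddle point, the same three distances are worth reading once more, now with the new ring in view. At 76% of the stretch of the path in which the bonds change the electronic energy at B3LYP-D3(BJ)/def2-SVP in the gas phase is 2.0 kcal/mol above the complex of the two partners, with C3-C4 at 1.96 Å (bond order 0.74), N9-C5 at 1.42 Å (0.99), C5-C3 at 1.89 Å (0.13). At 76% of that stretch the path is not yet at its end: the energy there lies 87.3 kcal/mol above the minimum at the product end of the path. The calculation finds a reaction energy in electronic energy between the minima at the two ends of the path at B3LYP-D3(BJ)/def2-SVP in the gas phase that comes to -85.3 kcal/mol.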